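`Fc1ccc([C:1]#[N+:3][O-:7])cc1.FC(F)(F)[C:8]#[CH:4]>>Fc1ccc(-[c:1]2[n:3][o:7][c:8](C(F)(F)F)[cH:4]2)cc1`

`Fc1ccc([C:1]#[N+:3][O-:7])cc1.CC[C:8]#[CH:4]>>CC[c:8]1[o:7][n:3][c:1](-c2ccc(F)cc2)[cH:4]1`

As drawn, from left to right, either reaction is a 1,3-dipolar cycloaddition of a nitrile oxide to an alkyne.

The single change between the two structures is the group on C8 of the alkyne: the trifluoromethyl member carries a trifluoromethyl group there, the ethyl member an ethyl group. Both members share one nitrile oxide, whose chain runs from C1 through N3 to O7. C1 carries a benzene ring with a fluorine atom para to it and is triple-bonded to N3. N3 bears the formal positive charge, and O7, bonded to N3, bears the formal negative charge. Each alkyne is terminal: C4 carries a hydrogen atom and is triple-bonded to C8. Two bonds form in each reaction, C1-C4 and O7-C8, and the drawing shows no bond that breaks. C1-N3 and C4-C8, triple in the reactants, stand as ring bonds in the products. The new ring holds five atoms, linked in the order C1, N3, O7, C8, C4, and carries no formal charge. The changed group sits on C8, an atom that gains a bond. Each product is an isoxazole with the fluorophenyl ring on C1, a hydrogen atom on C4 and the varied group on C8, next to the ring oxygen O7.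

A barrier means, for both members, the height above the separated molecules; gaps of 1.0 kcal/mol or less are left uncalled; the level B3LYP-D3(BJ)/def2-SVP and the gas phase apply to every barrier here; one set of geometries, from B3LYP-D3(BJ)/def2-SVP, serves both kinds of energy, and the harmonic frequencies come from there too; 298.15 K and 1 atm, ideal gas, are the conditions of the free energies; at the saddle point the two molecules move as one: of two molecules' translation and rotation only one molecule's is left, and the free energy counts that loss where the electronic energy does not.

In electronic energy the barrier is 9.0 kcal/mol for the trifluoromethyl member and 10.3 kcal/mol for the ethyl member: the two lie 1.3 kcal/mol apart, and the trifluoromethyl member has the lower barrier.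

In free energy one finds a barrier of 20.5 kcal/mol for the trifluoromethyl member and of 22.0 kcal/mol for the ethyl member: the trifluoromethyl member has the lower barrier, by 1.5 kcal/mol.

The barriers move by +11.5 kcal/mol for the trifluoromethyl member and by +11.7 kcal/mol for the ethyl member between electronic energy and free energy; taken as the ethyl member's barrier less the trifluoromethyl member's, the gap is +1.3 kcal/mol in electronic energy and +1.5 kcal/mol in free energy, a move of 0.2 kcal/mol.

Among 182 counted pairs that 139 reactions of the class form, the sizes of the moves have these medians: 12.2 kcal/mol for a barrier, 0.6 kcal/mol for a gap; for eight of ten gaps the move is 1.2 kcal/mol or less; of the 99 pairs whose gap is called in electronic energy, the order in free energy is the same in 81, the reverse in 1 and too close to call in 17; the count takes in this pair too.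

For a further pair of this class, the gap in electronic energy stands for the gap in free energy, give or take 1.2 kcal/mol in eight cases of ten; against a gap's 0.6 kcal/mol, a barrier's own median move is 12.2 kcal/mol: twice as much or more; what is counted is what the change of the kind of energy does to a pair's gap, not the error of the harmonic treatment.

Worked on this pair: a move of 0.2 kcal/mol, within the allowance of 1.2 kcal/mol; the order of the two holds, with the trifluoromethyl member the lower in electronic energy as in free energy.

How often such an estimate holds was counted on some computed cases of the class; for further cases it may hold less often.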